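Start at the reactant end of the path, before any bond has started to change, with a single open-chain molecule: `CCCC#[N+][N-]C(=O)c1ccccc1`. With labels on the atoms that take part, the whole step is `CCC[C:8]#[N+:4][N-:3][C:7](c1ccccc1)=[O:6]>>CCC[c:8]1[n:4][n:3][c:7](-c2ccccc2)[o:6]1`. As drawn, from left to right, this step is a ring closure of an N-acyl nitrile imine to a 1,3,4-oxadiazole.

There is one reactant and one product, so nothing comes in and nothing leaves: every atom of the starting chain is still there at the end. I read the reactant the way I read any drawing of a substrate, from one end of the chain to the other. A propyl group sits on C8, and its methylene end is the only other neighbour of C8 apart from N4. C8 is joined to N4 by a triple bond, and N4 carries the formal plus charge. N4 is bonded to N3, which carries the formal minus charge. N3 is bonded to C7, the carbonyl carbon. C7 bears a phenyl group directly and holds O6 by a double bond. O6 has no other neighbour. Neither nitrogen carries a hydrogen or any group of its own. So the five atoms C8, N4, N3, C7 and O6 make an unbranched run, with C8 at one end and O6 at the other.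

The product is `CCC[c:8]1[n:4][n:3][c:7](-c2ccccc2)[o:6]1`, a neutral molecule with a five-membered ring made of two carbons, two nitrogens and one oxygen. The propyl group stays on C8 and the phenyl group stays on C7, so the two substituents end up on the two ring carbons, with O6 between those carbons on one side and the two nitrogens between them on the other.

One bond forms: C8-O6, the new bond that joins the two ends of the run, so a ring closes. No bond breaks outright as drawn; the other three changes are changes of order. Taking the ring in one of its drawn forms, C8-N4 drops from a triple to a double bond. C7-O6 drops to a single bond. N3-C7 rises to a double bond. The formal charges on N3 and N4 are gone from the product.

How far a bond has come means the share that it has made of its change in Wiberg bond order between the path's two ends; energies are electronic, at B3LYP-D3(BJ)/def2-SVP, in the gas phase, counted from the minimum at the reactant end of the path. The barrier comes to 7.7 kcal/mol, the reaction energy to -29.6 kcal/mol. At the saddle point C8-O6 measures 2.32 Å (bond order 0.21). 16%: so far the forming bond has come at the saddle point; over 97 steps of the class, computed alike, the median is 16%, and the middle eight tenths run from 15% to 17%: this step lies at that median. Up to a reaction energy of -31.8 kcal/mol, their median, these steps make up the more downhill half, with saddle points at a median of 16%; the other half at 16%: within a point of each other: in this class the two halves do not part; this step is of the less downhill half. Beside two other classes computed alike, from the most downhill on, each with its median reaction energy and the median of how far the bonds have come at its saddle points: 95 steps of the kind a 1,5-electrocyclisation of a C-vinyl azomethine ylide: -40.9 kcal/mol, 31%; this step's own class, 97 steps: -31.8 kcal/mol, 16%; 509 steps of the kind a Cope rearrangement: -2.0 kcal/mol, 49%. In this step's class the bonds have come within one point of the class's median in eight of ten or more of the steps: so much to allow for on a next step of the class. B3LYP-D3(BJ)/def2-SVP puts this step's reaction energy too high: on the same geometries ωB97M-V/def2-TZVP gives -38.1 kcal/mol. At ωB97M-V/def2-TZVP the median reaction energy for this step's class would be about -41 kcal/mol in place of -31.8 kcal/mol.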